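`[H]/N=C(\C)[N:9](N)[O:8][CH3:3]`

Bonds to make and break here, C3-N9 and C3-O8, as drawn: `[H]/N=C(\C)[N:9](N)[O:8][CH3:3]>>[H]/N=C(\C)[N+:9](N)([O-:8])[CH3:3]`. Sorted by what happens to the bonds, this step stands with steps that start from one molecule, from two public data sets, recomputed alike, in which likewise a carbon-nitrogen bond forms and a carbon-oxygen bond breaks. In the steps of one class the same bonds change and the same ones share an atom; the members have at most 10 non-hydrogen atoms. The reactant is a single open-chain molecule with seven non-hydrogen atoms and no formal charges. Its centre is N9, a nitrogen with three single bonds: one to an amino group, one to O8, and one to the carbon of an acetimidoyl unit. That carbon bears a methyl group and a double bond to a nitrogen carrying one hydrogen. O8 has two bonds, one to N9 and one to C3, and C3 is the carbon of a methoxy group, with three hydrogens of its own. N9 and O8 are bonded to each other, so C3 changes partner between two neighbouring atoms of one molecule. C3-O8 breaks and C3-N9 forms in the same step. In the product N9 has a formal positive charge, with C3 as a methyl group directly on it, and O8, now bonded to N9 alone, has a formal negative charge. Counted from the minimum at the reactant end of the path: electronic energies, gas phase, geometries from B3LYP-D3(BJ)/def2-SVP throughout. -0.5 kcal/mol: by so much this step's barrier moves from B3LYP/def2-SVP, 77.0 kcal/mol, to B3LYP-D3(BJ)/def2-SVP, 76.5 kcal/mol. Of its class 120 steps are computed alike: for them that move has a median of -0.8 kcal/mol, and eight of ten lie between -1.8 kcal/mol and -0.2 kcal/mol: this step lies inside that span. A median move of -0.8 kcal/mol is less than the scatter around it: the allowance counts for more than the median; for a next step computed alike expect the barrier at B3LYP-D3(BJ)/def2-SVP within 1.0 kcal/mol of its barrier at B3LYP/def2-SVP plus the class's median: eight of ten or more of the counted steps lay inside. Left as it stands, this step's 77.0 kcal/mol at B3LYP/def2-SVP lies 0.5 kcal/mol from its barrier at B3LYP-D3(BJ)/def2-SVP; the sum with the median, 76.2 kcal/mol, is 0.3 kcal/mol off, within the allowance. This step is one of the 120 steps counted.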